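Start with what hangs on the reacting atoms in `C/[CH:4]=[CH:9]/[CH2:6][O:5]/[CH:2]=[CH:7]/C#N`. C4 carries a methyl group and is doubly bonded to C9. C9 is joined to the methylene carbon C6, and C6 is bonded to the ether oxygen O5. On the other side of O5 stands C2, doubly bonded to C7, and C7 carries the cyano group. The product `C[C@@H:4]([CH:9]=[CH2:6])[C@H:7](C#N)[CH:2]=[O:5]` has an aldehyde at C2 and a vinyl group made of C9 and C6, and the methyl-bearing C4 is now tied to the cyano-bearing C7. Reading one drawing against the other: C7-C4 forms and O5-C6 breaks. C2-O5 rises to a double bond, as does C6-C9. C7-C2 drops to a single bond, and so does C9-C4. At the transition state the reacting atoms make a ring of six, in the boat shape.

What would one expect from these drawings alone? The forecaster reasoned that a shift around such a ring should go through one transition state, with both bond changes in a single event. The forecaster thought the cyano group on C7 would steady negative charge on the oxygen-bearing fragment as O5-C6 loosens. It reasoned that the methyl group on C4 would steady positive charge on the allyl fragment. The forecaster concluded that the carbon-oxygen bond should already be stretched while the new carbon-carbon bond would still be long. For the height, the forecaster argued that the boat should cost something over a chair, while the cyano group was expected to give some of that back. On position, the forecaster judged that the strong new carbonyl should pull the transition state toward the reactant side, but that the stretching needed in the carbon-oxygen bond would keep it in the middle.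

Now walk the computed path from the ether end. Two conventions come before anything else: unless something else is named, an energy here is an electronic energy at B3LYP-D3(BJ)/def2-SVP in the gas phase, and a barrier is counted from the minimum at the reactant end of the path, and bond orders are Wiberg bond orders in the IAO basis and charges are IAO charges.

The place to look on the way up is the ether linkage and the gap between the two carbon ends: 26% into the stretch of the path in which the bonds change, the electronic energy at B3LYP-D3(BJ)/def2-SVP in the gas phase stands at 25.5 kcal/mol above the minimum at the reactant end of the path; C7-C4 is 2.67 Å long (bond order 0.10), O5-C6 is 1.89 Å long (0.51). Next, look for the top of the hill. The transition state comes at 44% of the stretch of the path in which the bonds change, and the climb to it is a barrier in electronic energy above the minimum at the reactant end of the path at B3LYP-D3(BJ)/def2-SVP in the gas phase that comes to 28.0 kcal/mol. Single-point energies on the same geometries show a barrier in electronic energy above the minimum at the reactant end of the path at ωB97M-V/def2-TZVP//B3LYP-D3(BJ)/def2-SVP in the gas phase that comes to 34.7 kcal/mol.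

Past the top, attention moves to the carbon-carbon contact that becomes the new bond, close to the aldehyde end: 97% into the stretch of the path in which the bonds change, the electronic energy at B3LYP-D3(BJ)/def2-SVP in the gas phase stands at 9.4 kcal/mol above the minimum at the reactant end of the path; C7-C4 is 1.76 Å long (bond order 0.82), O5-C6 is 2.61 Å long (0.02).

That leaves the four questions set at the outset. On the barrier height, the blind forecast of 30.0 kcal/mol for the barrier in electronic energy above the minimum at the reactant end of the path at B3LYP-D3(BJ)/def2-SVP in the gas phase lies 2.0 kcal/mol over the calculated value and counts as a hit. The blind forecast that the path would run in one stage holds: the path runs in one stage. As to where the saddle point sits, the forecast that the transition state would be central holds: judged by how far the bond changes have come, the transition state is central. The sequence of the two bonds: the forecast that O5-C6 would change before C7-C4 along the path holds: along the path O5-C6 changes before C7-C4.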